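`C/[N:3]=[N+:2](\C)[N-:7]c1ccccc1Cl.C[C:9]#[CH:8]`

Bonds to make: N3-C8 and N7-C9, both new on the product side of `C/[N:3]=[N+:2](\C)[N-:7]c1ccccc1Cl.C[C:9]#[CH:8]>>C[N:3]1[N:2](C)[N:7](c2ccccc2Cl)[C:9](C)=[CH:8]1`. The step drawn here, read from left to right, is a 1,3-dipolar cycloaddition of an azimine to an alkyne.

The azimine `C/[N:3]=[N+:2](\C)[N-:7]c1ccccc1Cl` is an open chain of three nitrogens, N3, N2 and N7, with N2 in the centre. N3 carries a methyl group and is double-bonded to N2. N2 carries another methyl group and the formal positive charge. N7 has the formal negative charge and carries a phenyl ring, with a chlorine on the ring carbon ortho to N7. The alkyne `[CH:8]#[C:9]C` has its triple bond between C8 and C9: C8 is the terminal carbon with one hydrogen, and C9 carries a methyl group.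

The pairing of ends, as drawn: N3, the chain end with the methyl group, bonds to C8, the alkyne end with the hydrogen. N7, the chain end with the aryl group, bonds to C9, the alkyne end with the methyl group. The product `C[C:9]1=[CH:8][N:3](C)[N:2](C)[N:7]1c1ccccc1Cl` is a neutral five-membered ring of three nitrogens and two carbons. On the way there, N3-N2 drops to a single bond, and C8-C9 is drawn as a double bond in the product. Nothing is lost outright: no pair of atoms bonded on the left stands apart on the right. The formal charges on N2 and N7 are gone from the drawing.

One set of geometries, optimised at B3LYP-D3(BJ)/def2-SVP, serves both levels; by reaction energy is meant the difference between the separate, relaxed molecules of the two sides; the comparison is of electronic energies in the gas phase. The reaction energy of this step is -53.6 kcal/mol at B3LYP-D3(BJ)/def2-SVP, -45.6 kcal/mol at B3LYP-D3(BJ)/def2-TZVP; that is a shift of +8.0 kcal/mol. For this class (413 counted steps), the same change of level shifts the reaction energy by +9.5 kcal/mol in the median, by +7.8 kcal/mol to +11.4 kcal/mol in eight of ten; this step is among those counted and lies inside that span. With a further step of this class in hand, its reaction energy at B3LYP-D3(BJ)/def2-SVP plus 9.5 kcal/mol stands for the one at B3LYP-D3(BJ)/def2-TZVP, give or take 1.9 kcal/mol, that span's farthest reach from its median; the margin is on the shift between the two levels alone, not on how accurate either level is. Applied to this step, the rule turns -53.6 kcal/mol into -44.1 kcal/mol (plus 9.5 kcal/mol); the calculation at B3LYP-D3(BJ)/def2-TZVP has -45.6 kcal/mol, a gap of 1.5 kcal/mol, inside the margin.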